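`C=C[C:9]#[N+:5][O-:1].CC[C:4](C(=O)OC)=[CH2:8]`

Two bonds have to be made, C9-C4 and O1-C8, and nothing in the drawing is cut outright. That is the whole ledger as far as the drawn connectivity goes, and it is worth checking against the structures before any number is asked for.

The first partner is `C=C[C:9]#[N+:5][O-:1]`. A vinyl group sits on C9, C9 is drawn triply bonded to N5, N5 carries the formal positive charge and O1 the formal negative one. The second partner is `CC[C:4](C(=O)OC)=[CH2:8]`. Here C4 carries an ethyl group and a methyl ester group, and C8 is the plain methylene end of the double bond. The product is `C=C[C:9]1=[N:5][O:1][CH2:8][C@@:4]1(CC)C(=O)OC`, a ring of five atoms as drawn. Within it C9-N5 drops to a double bond, and C4-C8 drops to a single bond. C4 ends up with four carbon neighbours, while C8 ends up attached to oxygen.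

What has to be known, then? How long are the two forming bonds at a given place on the path, and how much bond is in each of them? Where on that path does the energy top out, and how high? Does the path run through one stage or through several?

Before any bond order is quoted its meaning has to be fixed: the charges are IAO charges and the bond orders are of Wiberg's kind, in the IAO basis. The same goes for the energies: what follows is electronic energy at B3LYP-D3(BJ)/def2-SVP in the gas phase wherever nothing else is named, with each barrier counted from the complex of the two partners.

Start on the reactant side of the summit and look at the two gaps across which the ring has to close, carbon to carbon and oxygen to carbon. In the calculation, 25% into the stretch of the path in which the bonds change, the electronic energy at B3LYP-D3(BJ)/def2-SVP in the gas phase stands at 13.5 kcal/mol above the complex of the two partners; C9-C4 is 2.40 Å long (bond order 0.14), O1-C8 is 2.32 Å long (0.16).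

Where does the summit itself stand? According to the computed path, the transition state lies at 40% of the stretch of the path in which the bonds change. A position alone says nothing about the bonds there, and so the next thing to ask is how the two new bonds compare at that place: at the transition state, O1-C8 and C9-C4 are about equally far along. As for the character of that point, judged by how far the bond changes have come, the transition state is early.

How high is it? The top of this path corresponds to a 15.4 kcal/mol barrier in electronic energy above the complex of the two partners at B3LYP-D3(BJ)/def2-SVP in the gas phase. A sceptic wants a second opinion on the same geometry, and a single-point energy supplies a 17.9 kcal/mol barrier in electronic energy above the complex of the two partners at ωB97M-V/def2-TZVP//B3LYP-D3(BJ)/def2-SVP in the gas phase.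

Is there any resting place beyond the summit? On that question, the path has a single stage.

What remains is the product end. The things to look at are again the same two contacts, now as ring bonds, and the energy relative to the starting complex. The computed path shows that 96% into the stretch of the path in which the bonds change, the electronic energy at B3LYP-D3(BJ)/def2-SVP in the gas phase stands at 20.0 kcal/mol below the complex of the two partners; C9-C4 is 1.66 Å long (bond order 0.88), O1-C8 is 1.58 Å long (0.86).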